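At the reactant end of the path there are still two separate molecules, and the reaction as drawn is `CC[C:1]#[N+:4][CH2-:7].COC(=O)[C:3]#[C:9]C>>CC[C:1]1=[N:4][CH2:7][C:9](C)=[C:3]1C(=O)OC`. The step drawn here, read from left to right, is a 1,3-dipolar cycloaddition of a nitrile ylide to an alkyne.

I start with the left side, atom by atom, the way I go through any scheme. In `[CH2-:7][N+:4]#[C:1]CC`, C1 carries the ethyl group and has a triple bond to N4. N4 has the formal plus charge and is also bonded to C7, a methylene end with the formal minus charge. This partner is a three-atom chain with C1 and C7 at its ends and N4 in the middle. The other partner, `C[C:9]#[C:3]C(=O)OC`, is an alkyne with two different ends: C3 carries the ester group, C9 carries a methyl group, and the triple bond runs between them.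

Now the right side, `CC[C:1]1=[N:4][CH2:7][C:9](C)=[C:3]1C(=O)OC`, a five-membered ring with no formal charges. C1 is joined to C3, and C7 to C9, so two new carbon-carbon bonds form, C1-C3 and C7-C9. C1 keeps its ethyl group and is drawn with a double bond to N4. C7 stays a methylene between N4 and C9. The triple bond between C3 and C9 is drawn double in the ring, with the ester group still on C3 and the methyl group still on C9.

That much anyone can read from the drawing. The drawing leaves open the energy along the way and the distances between those carbons. Unless something else is named, an energy here is an electronic energy at B3LYP-D3(BJ)/def2-SVP in the gas phase and a barrier is counted from the complex of the two partners. The charges are IAO charges and the bond orders are of Wiberg's kind, in the IAO basis.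

The pairs to watch are C1 with C3 and C7 with C9. 1% into the stretch of the path in which the bonds change, the electronic energy at B3LYP-D3(BJ)/def2-SVP in the gas phase stands at 7.1 kcal/mol above the complex of the two partners; C1-C3 is 2.72 Å long (bond order 0.04), C7-C9 is 2.88 Å long (0.07).

Where does the transition state lie? The transition state comes at 26% of the stretch of the path in which the bonds change. Does it count as early or late? Judged by how far the bond changes have come at the transition state, 17% on average (under 40% early, over 60% late), the transition state is early; the per cent of the stretch says where it lies on the way, which is another measure.

How high is the pass? The calculation gives a 9.9 kcal/mol barrier in electronic energy above the complex of the two partners at B3LYP-D3(BJ)/def2-SVP in the gas phase. Beside it stands a 10.3 kcal/mol barrier in electronic energy above the complex of the two partners at ωB97M-V/def2-TZVP//B3LYP-D3(BJ)/def2-SVP in the gas phase. In the calculation, the path runs in one stage.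

Now the other side of the pass. The bonds to read are again C1-C3 and C7-C9. 98% into the stretch of the path in which the bonds change, the electronic energy at B3LYP-D3(BJ)/def2-SVP in the gas phase stands at 62.1 kcal/mol below the complex of the two partners; C1-C3 is 1.62 Å long (bond order 0.97), C7-C9 is 1.52 Å long (0.99).

The point at 98% of that stretch is not the path's end: its energy stands 26.4 kcal/mol above the minimum at the product end of the path. The step comes out with a reaction energy of -88.5 kcal/mol in electronic energy between the minima at the two ends of the path at B3LYP-D3(BJ)/def2-SVP in the gas phase.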